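The bonds to be made and broken are those of the drawn step `[CH:1]#[N+:8][NH-:5].c1csc([CH:4]=[O:6])c1>>c1csc([C@@H:4]2[NH:5][N:8]=[CH:1][O:6]2)c1`. The step drawn here, read from left to right, is a 1,3-dipolar cycloaddition of a nitrile imine to a carbonyl group. Two molecules stand on the left. The first, `[CH:1]#[N+:8][NH-:5]`, is the nitrile imine, with hydrogen as the only substituent at either end: C1 bears one hydrogen and is triply bonded to N8, N8 carries the formal positive charge, and N5, which bears one hydrogen, carries the formal negative charge. The second, `[O:6]=[CH:4]c1cccs1`, is an aldehyde: C4 is the formyl carbon, doubly bonded to O6, and it is attached to the thiophene ring through the ring carbon next to sulfur. One molecule stands on the right, `[CH:1]1=[N:8][NH:5][C@@H:4](c2cccs2)[O:6]1`. Two bonds form: O6 closes onto C1 in the new bond C1-O6, and N5 closes onto C4 in the new bond N5-C4. The product's new ring has five atoms, in the order C4, N5, N8, C1, O6. Between the two sides, no pair of bonded atoms comes apart. O6-C4 drops to a single bond, and C1-N8, triple on the left, is a double bond on the right. The product carries neither formal charge. Among the atoms of the new ring, the thiophene ring on C4 is the only group beyond hydrogen. C4 is a stereocentre in the product, drawn as one enantiomer. The level is B3LYP-D3(BJ)/def2-SVP in the gas phase, for geometries and harmonic frequencies too; each reaction energy is the difference between the separate, relaxed molecules of the two sides: what the product side has, less what the reactant side has; throughout this class two molecules become one. The electronic reaction energy of this step, -45.0 kcal/mol, becomes -39.3 kcal/mol with zero-point energy: the correction amounts to +5.7 kcal/mol. Every vibration keeps some energy even at absolute zero, its zero-point energy; where two molecules join, part of their translation and rotation turns into new vibrations, which add to the product side's zero-point energy. For the 22,029 computed steps of whatever class in which two molecules become one, the largest with 28 non-hydrogen atoms, the corrections centre on a median of +4.5 kcal/mol, with four in five between +3.4 kcal/mol and +5.6 kcal/mol; so a step of no known class is estimated by its electronic reaction energy plus 4.5 kcal/mol, with 1.1 kcal/mol as the margin. That count is mostly of cycloadditions, though, and a whole class of any kind can lie outside its margin. Among 67 counted steps of this class the median correction is +5.2 kcal/mol; +4.2 kcal/mol to +6.3 kcal/mol holds four in five; this step's own correction lies inside that range. With the class known, add 5.2 kcal/mol to a further step's electronic reaction energy to get the one with zero-point energy, with a margin of 1.1 kcal/mol, as far as that range reaches from the median; both margins are on the correction between the two kinds of energy, neither on the level's own error. On this step, by the count of molecules alone, -45.0 kcal/mol plus 4.5 kcal/mol gives -40.5 kcal/mol, 1.2 kcal/mol from the computed -39.3 kcal/mol: outside the count's margin of 1.1 kcal/mol. The class's rule yields -45.0 kcal/mol plus 5.2 kcal/mol, that is -39.8 kcal/mol, and leaves 0.5 kcal/mol to the computed -39.3 kcal/mol: inside the class's margin of 1.1 kcal/mol; the nearer estimate is the class's.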